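`N#C[C:1]1(C#N)[CH2:6][N:5]1c1ccc(C(F)F)cc1`

The bonds to look at are C1-C6 and N5-C6, both in the small ring of this step: `N#C[C:1]1(C#N)[CH2:6][N:5]1c1ccc(C(F)F)cc1>>N#C[C-:1](C#N)[N+:5](c1ccc(C(F)F)cc1)=[CH2:6]`. The starting material is a neutral three-membered ring of two carbons and one nitrogen, with C1, C6 and N5 each joined to the other two. C1 carries two cyano groups and no hydrogen. C6 is a plain methylene carbon with two hydrogens and no other group. N5 is the ring nitrogen, and its third bond goes to a benzene ring; the position on that ring opposite the nitrogen holds a difluoromethyl group. No partner takes part in this step: the whole change happens inside one molecule, and the product contains the same atoms as the starting material. C1-C6 breaks and the three-membered ring opens. N5-C6 rises to a double bond, and C6 now stands as a terminal methylene on that nitrogen. In the open product N5 bears a formal positive charge and C1 a formal negative charge.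

A card (the numbers of one class's reactions, counted together) of this reaction's class rests on 49 reactions that we have computed ourselves; each is, as drawn, a ring opening of an aziridine to an azomethine ylide; they all start from an aziridine-2,2-dicarbonitrile with an aryl or hetaryl group on nitrogen. A barrier counts from the minimum at the reactant end of the path; all energies are electronic, at ωB97M-V/def2-TZVP//B3LYP-D3(BJ)/def2-SVP in the gas phase. The card's barriers: median 32.6 kcal/mol; eight in ten from 32.1 kcal/mol to 33.5 kcal/mol. Tried on its own members, each left out in turn, the median of the others misses the calculated barrier by 0.6 kcal/mol on the mean; 98% of these estimates lie within two kcal/mol. Without this reaction in the count the card's median, its estimate, is 32.6 kcal/mol. The barrier that the calculation finds for this reaction is 32.9 kcal/mol. The range of eight in ten of the card's barriers has this one inside it. By 0.3 kcal/mol the estimate is too low: a miss smaller than the card's mean error, 0.6 kcal/mol. At the saddle point, the card has C1-C6 between 2.00 Å and 2.02 Å in eight of ten reactions and estimates 2.01 Å; calculated: 2.01 Å.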